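`C[C:1]1(C)[O:3][CH:8]=[C:2]1F>>C[C:1](C)=[C:2](F)[CH:8]=[O:3]`

`CCC(=O)[C:2]1=[CH:8][O:3][C:1]1(C)C>>CCC(=O)[C:2]([CH:8]=[O:3])=[C:1](C)C`

One class holds both reactions shown: taken from left to right as drawn, either one is a four-electron ring opening of a 2H-oxete.

The single change between the two structures is the group on C2: a fluorine atom in the fluoro member, a propanoyl group, bonded through its carbonyl carbon, in the propanoyl member. On the left-hand side, each member is a four-membered ring with one oxygen atom in it and two methyl groups on one ring carbon. O3 is bonded to C1 and to C8, and C2 links C8 to C1. On the right-hand side, each member is an open chain, an aldehyde with C8 as its carbonyl carbon. O3-C1 breaks, which opens the ring. O3-C8 rises to a double bond, C2-C1 rises to a double bond, and C8-C2 drops to a single bond. The changed group stands on C2 on both sides of each reaction, directly on an atom with two changing bonds, C2-C1 and C8-C2. C2 is also next to C1 and C8, the carbons of the bonds to O3.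

The same structures, those optimised in the gas phase, are used in both media; two reaction energies within 1.0 kcal/mol of each other are too close to call; otherwise the more negative one is named as the lower; neither the kind of energy nor the level changes: each number is an electronic reaction energy at B3LYP-D3(BJ)/def2-SVP; a reaction energy is, for both members, the difference between the reactant and the product, each at its lowest located minimum, left-hand side subtracted from right-hand side.

In the gas phase, -32.5 kcal/mol is computed as the reaction energy of the fluoro member, -16.0 kcal/mol as that of the propanoyl member; the difference comes to 16.5 kcal/mol, and the lower value belongs to the fluoro member.

The fluoro member has a reaction energy of -32.7 kcal/mol in a conductor-like polarizable continuum model of toluene, the propanoyl member one of -16.5 kcal/mol; the fluoro member's reaction energy is the lower of the two, by 16.2 kcal/mol.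

On paper, the propanoyl member's reaction forwards and the fluoro member's backwards add up to an exchange, whose energy is the propanoyl member's reaction energy less the fluoro member's.

Between the gas phase and the conductor-like model of toluene the shifts in reaction energy are -0.2 kcal/mol for the fluoro member, -0.5 kcal/mol for the propanoyl member; the difference between the two changes by 0.3 kcal/mol, from +16.5 kcal/mol to +16.2 kcal/mol.

The count for this class covers 368 pairs built from 264 reactions: a pair's difference changes by a median of 0.3 kcal/mol, against 0.5 kcal/mol for a reaction energy alone, both as sizes; in eight pairs out of ten the change is 0.6 kcal/mol or less; of 303 pairs with a lower member in the gas phase, that member is still the lower in the conductor-like model of toluene in 295, the other one in none, and the call is too close in 8; that count includes this pair.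

On a further pair from this class, take the difference in the conductor-like model of toluene to be its value in the gas phase: within 0.6 kcal/mol of that value eight times out of ten; of the 303 ranked pairs the ranking survives in 295; the 0.3 kcal/mol of a difference compares with 0.5 kcal/mol for a reaction energy on its own: larger, though not double; agreement between the two settings is counted; the accuracy of the continuum model is a separate matter.

In this pair the difference changes by 0.3 kcal/mol, within the rule's 0.6 kcal/mol; the fluoro member stays the lower member, in the gas phase and in the conductor-like model of toluene.

How often such an estimate holds was counted on some computed cases of the class; for further cases it may hold less often.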